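`O=[C:1]=[C:5](Cl)Cl.CC(C)CC(C)(C)[C:2]#[CH:4]`

The bonds to make are C5-C4 and C1-C2, and the labelled drawing to read them from is `O=[C:1]=[C:5](Cl)Cl.CC(C)CC(C)(C)[C:2]#[CH:4]>>CC(C)CC(C)(C)[C:2]1=[CH:4][C:5](Cl)(Cl)[C:1]1=O`. As drawn, from left to right, this step is a [2+2] cycloaddition of a ketene with an alkyne to a cyclobutenone. Left side, two molecules. The first, `O=[C:1]=[C:5](Cl)Cl`, is dichloroketene: oxygen, C1 and C5 in a line, with a double bond on each side of C1 and two chlorines on C5. The second, `[CH:4]#[C:2]C(C)(C)CC(C)C`, is a terminal alkyne with its triple bond between C2 and C4. C4 is the terminal carbon and bears one hydrogen. C2 bears a quaternary carbon, which carries two methyl groups and an isobutyl group. Right side, one molecule: `CC(C)CC(C)(C)[C:2]1=[CH:4][C:5](Cl)(Cl)[C:1]1=O`, a four-membered carbon ring with a ketone in it. C5-C4 forms, joining the dichlorinated carbon of the ketene to the terminal carbon of the alkyne. C1-C2 forms, joining the carbonyl carbon to the substituted carbon of the alkyne. C5-C1 drops to a single bond. C2-C4, triple on the left, is drawn double on the right, as the ring's alkene. Across the ring from the carbonyl carbon C1 stands C4, the one ring atom with a hydrogen. A single level serves throughout, B3LYP-D3(BJ)/def2-SVP in the gas phase, for geometries and harmonic frequencies too; throughout this class two molecules become one; both reaction energies are differences between the separate, relaxed molecules of the two sides, product side less reactant side. For this step the calculation gives a reaction energy of -60.2 kcal/mol in electronic energy and of -56.8 kcal/mol with zero-point energy: its correction is +3.4 kcal/mol. Every vibration keeps some energy even at absolute zero, its zero-point energy, and the correction is the change of that energy; two molecules end as one, so free motion has turned into further vibrations, and the product side holds more zero-point energy. Over 30,156 computed steps of every class in which two molecules become one (up to 28 non-hydrogen atoms), the median of the corrections is +4.5 kcal/mol and four in five fall between +3.4 kcal/mol and +5.6 kcal/mol; where no class is known, the rule by the count of molecules serves: add 4.5 kcal/mol to the electronic reaction energy and keep a margin of 1.1 kcal/mol. That margin comes from the classes counted, most of them cycloadditions, and holds less often outside them. Narrowed to this class (108 counted steps) the median correction is +3.9 kcal/mol and four in five fall between +3.4 kcal/mol and +5.1 kcal/mol; the step told here stands at the lower end of that range. With the class known, add 3.9 kcal/mol to a further step's electronic reaction energy to get the one with zero-point energy, with a margin of 1.2 kcal/mol (how far that range reaches from its median: at least four in five of the counted steps stay within that margin); what the margin covers is the correction's spread, not the error of a reaction energy. On this step, by the count of molecules alone, -60.2 kcal/mol plus 4.5 kcal/mol gives -55.7 kcal/mol, which lies 1.1 kcal/mol from the computed -56.8 kcal/mol: inside the count's margin of 1.1 kcal/mol. The class's rule on this step: -60.2 kcal/mol plus 3.9 kcal/mol gives -56.3 kcal/mol, which lies 0.5 kcal/mol from the computed -56.8 kcal/mol, inside the class's margin of 1.2 kcal/mol; on this step the class's rule is the closer of the two.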